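The methoxy member is `CO/[CH:6]=[CH:5]/[CH:3]=[CH:1]/C.C[CH:9]=[O:2]>>CO[C@@H:6]1[CH:5]=[CH:3][C@H:1](C)[O:2][C@H:9]1C` and the chloro member is `C/[CH:1]=[CH:3]/[CH:5]=[CH:6]/Cl.C[CH:9]=[O:2]>>C[C@H:1]1[CH:3]=[CH:5][C@@H:6](Cl)[C@H:9](C)[O:2]1`. Taken from left to right as drawn, each of the two reactions is a hetero-Diels-Alder reaction of a diene with a heterodienophile.

Same in both reactions: the aldehyde `C[CH:9]=[O:2]` stands on the left-hand side, with C9 double-bonded to O2. Its partner there is a four-carbon diene chain through C1, C3, C5 and C6, with double bonds C3-C1 and C6-C5 linked by the single bond C5-C3: `C/[CH:1]=[CH:3]/[CH:5]=[CH:6]/OC` in the methoxy member, `C/[CH:1]=[CH:3]/[CH:5]=[CH:6]/Cl` in the chloro member. The right-hand side of each holds one molecule, a six-membered ring running C6, C5, C3, C1, O2, C9: `CO[C@@H:6]1[CH:5]=[CH:3][C@H:1](C)[O:2][C@H:9]1C` in the methoxy member and `C[C@@H:9]1[O:2][C@@H:1](C)[CH:3]=[CH:5][C@H:6]1Cl` in the chloro member. Two bonds are there that the left-hand side lacks: C6-C9 forms and C1-O2 forms, and they close the ring. No bond breaks outright, but three double bonds are gone: C6-C5, C3-C1 and C9-O2 each drop to a single bond. C5-C3 rises to a double bond. The one changed group is the one on C6: a methoxy group, bound through its oxygen, in the methoxy member and a chlorine atom in the chloro member. On both sides it sits directly on C6, an atom whose bonds change: on the left-hand side at the end of the diene chain, on the right-hand side on a ring carbon bonded to C9 and C5.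

Lower means more negative or less positive, and a lower member is named only where the two differ by more than 1.0 kcal/mol; reactants and products keep the structures optimised at B3LYP-D3(BJ)/def2-SVP, at whichever level their energy is computed; a reaction energy is, for both members, the difference between the separate, relaxed molecules of the two sides, left-hand side subtracted from right-hand side; only the level changes; the reaction energies stay electronic and in the gas phase. Taken at B3LYP/def2-SVP, the reaction energy is -12.6 kcal/mol in the methoxy member's case and -18.8 kcal/mol in the chloro member's; the difference comes to 6.2 kcal/mol, and the lower value belongs to the chloro member. At B3LYP-D3(BJ)/def2-SVP the methoxy member shows a reaction energy of -19.6 kcal/mol, the chloro member one of -26.4 kcal/mol; the difference comes to 6.8 kcal/mol, and the lower value belongs to the chloro member. The difference, the chloro member's reaction energy less the methoxy member's, is what a formal exchange would cost or give: the chloro member's reaction forwards together with the methoxy member's backwards. From B3LYP/def2-SVP to B3LYP-D3(BJ)/def2-SVP, -7.0 kcal/mol is the shift of the methoxy member's reaction energy and -7.6 kcal/mol that of the chloro member's; the difference reads -6.2 kcal/mol at B3LYP/def2-SVP and -6.8 kcal/mol at B3LYP-D3(BJ)/def2-SVP and so changes by 0.6 kcal/mol. Within the class (1,499 counted pairs from 1,358 reactions), signs aside, the median is 6.8 kcal/mol for a reaction energy's shift and 0.4 kcal/mol for a difference's change, and 1.3 kcal/mol bounds the change in eight pairs out of ten; a lower member is named at B3LYP/def2-SVP in 1,148 pairs; at B3LYP-D3(BJ)/def2-SVP that member stays lower in 1,013, gives way in 6, and the call is too close in 129; this pair was itself counted for the class. For a pair of the class that was not counted, carry the difference at B3LYP/def2-SVP over unchanged; eight times out of ten the difference at B3LYP-D3(BJ)/def2-SVP lies within 1.3 kcal/mol of that; of the 1,148 ranked pairs the ranking survives in 1,013; a difference changes by 0.4 kcal/mol in the median, a reaction energy on its own shifts by 6.8 kcal/mol: at least twice as much; what is measured is the change of level, not the error of either level. The rule, applied to this pair, misses by 0.6 kcal/mol, within the 1.3 kcal/mol allowed; and the chloro member keeps the lower reaction energy from B3LYP/def2-SVP to B3LYP-D3(BJ)/def2-SVP.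

How often such an estimate holds was counted on some computed cases of the class; for further cases it may hold less often.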